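`Fc1c(F)c(F)c(/[CH:9]=[S+:1]/[O-:8])c(F)c1F.CS[CH:2]=[CH2:6]>>CS[C@H:2]1[C@H:9](c2c(F)c(F)c(F)c(F)c2F)[S:1][O:8][CH2:6]1`

`Fc1ccc(/[CH:9]=[S+:1]/[O-:8])cc1.CS[CH:2]=[CH2:6]>>CS[C@@H:2]1[C@@H:9](c2ccc(F)cc2)[S:1][O:8][CH2:6]1`

Each of the two reactions drawn here, read from left to right, is a 1,3-dipolar cycloaddition of a sulfine (a thiocarbonyl oxide) to an alkene.

What stays the same in the pentafluorophenyl member and the 4-fluorophenyl member is the alkene and the reacting chain of the sulfine. In the alkene, C2 bears a methylthio group and is double-bonded to the methylene carbon C6. The sulfine is a chain of three atoms: C9 is double-bonded to S1, and S1 is bonded to O8, with a formal positive charge on S1 and a formal negative charge on O8. C9 also carries one hydrogen and an aryl ring. In both members, the two ends of this chain add across the alkene. C9-C2 forms and O8-C6 forms, C9-S1 drops to a single bond, C2-C6 drops to a single bond, and no bond is drawn as breaking. The one group that is changed is the aryl ring on C9. The pentafluorophenyl member has fluorine on all five free ring carbons; the 4-fluorophenyl member has a single fluorine at the para position and hydrogen on the other four. This group is bonded directly to C9, an atom that gains a bond, and its ring atoms take no part in the bond changes as drawn. Each product is a saturated five-membered ring running C2, C9, S1, O8, C6, with no formal charges. The methylthio group sits on C2, the aryl ring sits on C9, and the methylene carbon C6 is bonded to O8.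

Both members' barriers are counted from the separated molecules; the energies in both media rest on the geometries optimised in the gas phase; no lower barrier is named where the two lie within 1.0 kcal/mol; electronic energy and the level B3LYP-D3(BJ)/def2-SVP hold for every barrier here. The members are compared by their exo transition states, and the endo ones are left out. The barriers in the gas phase are 11.0 kcal/mol for the pentafluorophenyl member and 9.3 kcal/mol for the 4-fluorophenyl member: the 4-fluorophenyl member has the lower one, by 1.7 kcal/mol. In a conductor-like polarizable continuum model of toluene the barrier is 12.2 kcal/mol for the pentafluorophenyl member and 11.2 kcal/mol for the 4-fluorophenyl member; the gap, 1.0 kcal/mol, is too close to call. The pentafluorophenyl member's barrier moves by +1.2 kcal/mol from the gas phase to the conductor-like model of toluene, the 4-fluorophenyl member's by +1.9 kcal/mol; taken as the 4-fluorophenyl member's barrier less the pentafluorophenyl member's, the gap is -1.7 kcal/mol in the gas phase and -1.0 kcal/mol in the conductor-like model of toluene, a move of 0.7 kcal/mol. Among 436 counted pairs that 356 reactions of the class form, a barrier's move has a median size of 1.2 kcal/mol, a gap's move one of 0.3 kcal/mol, and eight of ten gaps move by no more than 0.6 kcal/mol; of the 297 pairs whose gap is called in the gas phase, the order is kept in the conductor-like model of toluene by 272, turned round by none and too close to call for 25; this pair is one of those counted. As for a further pair of this class, the gap in the gas phase carries over to the conductor-like model of toluene as it is, within 0.6 kcal/mol in eight cases of ten; a single barrier is another matter: its median move, 1.2 kcal/mol, is at least twice the gap's, 0.3 kcal/mol; the 0.6 kcal/mol comes from the spread of the gaps' moves and holds nothing of the error of the continuum model. This pair's gap moves by 0.7 kcal/mol, beyond the 0.6 kcal/mol that eight of ten keep; the order of the two is called in the gas phase and too close to call in the conductor-like model of toluene.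

How often such an estimate holds was counted on some computed cases of the class; for further cases it may hold less often.

Oxidised sulfur needs a larger basis than def2-SVP. The gas-phase barriers are better taken from ωB97M-V/def2-TZVP, which on the same geometries gives 22.6 kcal/mol for the pentafluorophenyl member and 21.2 kcal/mol for the 4-fluorophenyl member.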